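`C/[N:6]=[C:4](C)/[C:5](N)=[C:2](\C)O`

What stays the same in both reactions has to be fixed before anything is compared. Each reactant is a chain of four reacting atoms, N6, C4, C5 and C2, with N6 double-bonded to C4 and C5 double-bonded to C2. N6 and C4 each carry a methyl group, C5 an amino group, C2 a hydroxyl group. In each product the chain has become a four-membered ring. C2-N6 forms, C5-C2 drops to a single bond, C5-C4 rises to a double bond, and C4-N6 drops to a single bond.

What is changed? Only the remaining group on C2. The methyl member is `C/[N:6]=[C:4](C)/[C:5](N)=[C:2](\C)O>>C[N:6]1[C@@:2](C)(O)[C:5](N)=[C:4]1C`, and in the hydrogen member, `C/N=C(C)/C(N)=C/O`, a hydrogen stands in that place. The varied group sits directly on an atom that takes up a new bond. Three things are open. What does the group do to the barrier? What does it do to the new bond at the saddle point? Where does each step come out in energy?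

An energy means nothing until its convention is known: energies are given in electronic energy at B3LYP-D3/TZVP in the gas phase, unless something else is named, and a barrier is counted from the reactant as the data set optimised it on its own. The energies are the RGD1 data set's own, at B3LYP-D3/TZVP; the set assigned each saddle point to its reaction with a trained classifier and reports no path followed from any of them at a DFT level; bond orders and charges are ours, at B3LYP-D3(BJ)/def2-SVP on the data set's geometries. With that fixed, the calculation finds that going from the hydrogen member to the methyl member lowers the barrier in electronic energy at B3LYP-D3/TZVP in the gas phase (above the reactant as the data set optimised it on its own) by 5.1 kcal/mol, from 36.8 kcal/mol to 31.7 kcal/mol.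

Now the two saddle points, set side by side. In both, the reacting atoms form a ring of four atoms. The group stands on C2. The bond to ask about is C2-N6, and what has to be known is its length in each member: C2-N6 at the transition state of the hydrogen member, 2.01 Å, is shorter than that bond at the transition state of the methyl member, 2.05 Å.

What charge sits on the two atoms of that bond? A charge needs a definition: by bond order is meant the Wiberg bond order in the IAO basis, by charge the IAO charge, at B3LYP-D3(BJ)/def2-SVP on the data set's geometries. For the carbon that bears the varied group, the charge on C2 at the transition state of the methyl member, 0.34 e, is more positive than that at the transition state of the hydrogen member, 0.18 e. For its partner across the closing ring, the charge on N6 at the transition state of the hydrogen member, -0.32 e, and that at the transition state of the methyl member, -0.33 e, are about the same.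

Where does each saddle point stand between its reactant and its product? On that the computed verdict is that the transition state is central in both members.

The remaining question is what the ring closure comes to in energy for each member, and the optimised structures give the answer: the reaction energy in electronic energy at B3LYP-D3/TZVP in the gas phase (between the molecules of the two sides, each as the data set optimised it on its own) for the hydrogen member, 19.3 kcal/mol, is higher than that for the methyl member, 15.8 kcal/mol.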